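I start with the forecaster's first thought on the drawing, so I write the drawing down. Here is the step: `FC(F)(F)[C:5](=[N+:2]=[N-:3])/[CH:4]=[N:9]/c1ccco1>>FC(F)(F)[c:5]1[n:2][n:3][n:9](-c2ccco2)[cH:4]1`. The forecaster thought of an open chain that should close on itself. The step drawn here, read from left to right, is a ring closure of an alpha-diazoimine to a 1,2,3-triazole.

Now I read the atoms myself. C5 carries the trifluoromethyl group and the diazo unit. That unit runs through N2 to N3, and N3 stands at its end. C5 is bonded to C4. C4 is double-bonded to N9. N9 carries the furan ring. The product has a five-membered ring with three nitrogens in a row. One new bond is drawn: N9-N3 forms. I commit to that bond as the centre of the problem.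

Back to the forecaster's reasoning. The forecaster reasoned that the lone pair on N9 would attack N3 once the chain curled. It argued that the trifluoromethyl group would make N3 somewhat more electrophilic. It thought the furyl group would slightly reduce the nucleophilicity of N9. It judged that the same group would stabilize positive character developing at N9. The forecaster expected a low barrier because the chain would hold both ends close. It reasoned that closing the ring would bring strong stabilization. The forecaster pictured the forming bond as still long at the saddle point. It assumed a product much more stable than the reactant. It inferred a saddle point that would look more like the curled reactant than the ring. It concluded that the transition state would be early.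

That leaves me three questions: the length of the new bond, the height of the barrier, the look of the saddle point. I take them in that order.

I need the point itself before anything else. The saddle point carries a single imaginary frequency of 154i cm-1. Next, the new bond in the finished ring: the optimised product has N9-N3 at 1.36 Å at the product end of the path. Then I go back along the path. The optimised saddle point has N9-N3 at 2.16 Å at the transition state. The forecast of 2.05 Å for N9-N3 was 0.11 Å too short, which counts as a hit.

Now the climb. Unless something else is named, barriers are counted from the minimum at the reactant end of the path and given in electronic energy, in the gas phase, at ωB97M-V/def2-TZVP//B3LYP-D3(BJ)/def2-SVP. I check the medium before the levels. Going from the gas phase to the SMD (solvation model based on density) continuum model of acetonitrile at B3LYP-D3(BJ)/def2-SVP, in electronic energy, moves the barrier, counted from the minimum at the reactant end of the path, by 0.1 kcal/mol: the two values count as about the same. The other end of the polarity scale comes next. Going from the gas phase to the SMD (solvation model based on density) continuum model of toluene at B3LYP-D3(BJ)/def2-SVP, in electronic energy, moves the barrier, counted from the minimum at the reactant end of the path, by 0.4 kcal/mol: the two values count as about the same. Now I line up the functionals. Keeping the structures of the saddle point and of the minima on both sides as B3LYP-D3(BJ)/def2-SVP gave them, the barrier in electronic energy above the minimum at the reactant end of the path in the gas phase is 7.9 kcal/mol at B3LYP-D3(BJ)/def2-SVP, 8.0 kcal/mol at PBE0-D3(BJ)/def2-SVP, 9.1 kcal/mol at ωB97X-D/def2-SVP, 10.3 kcal/mol at ωB97X-D/def2-TZVP and 9.7 kcal/mol at ωB97M-V/def2-TZVP. The blind forecast of 12.0 kcal/mol for the barrier in electronic energy above the minimum at the reactant end of the path at ωB97M-V/def2-TZVP//B3LYP-D3(BJ)/def2-SVP in the gas phase was 2.3 kcal/mol too high.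

I still want the whole step from end to end. The ring closure comes out at a -18.7 kcal/mol reaction energy at ωB97M-V/def2-TZVP//B3LYP-D3(BJ)/def2-SVP in the gas phase, in electronic energy, between the minima at the two ends of the path.

Last question: how far have the bonds come at the saddle point? Bond orders are Wiberg bond orders in the IAO basis and charges are IAO charges, at B3LYP-D3(BJ)/def2-SVP. The new bond comes with its own measure: the calculation has N9-N3 with a bond order of 0.36 at the transition state. N9-N3 has covered 27% of the way to its product bond order. For the bonds inside the chain, I read C4-C5 with a bond order of 1.22, N9-C4 with a bond order of 1.60 and N2-N3 with a bond order of 2.19. Along the path the bonds change in one stage. The blind forecast that the transition state would be early holds: the saddle point is early.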